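Look at the reactant as drawn, `C[C:5](=O)[C@:7]1(C)[CH:6]=[CH:4][C:8](CC#N)=[CH:1]1`. You have a five-membered ring, and C7 is its quaternary carbon: it bears a methyl group and the acetyl group, whose carbonyl carbon is C5. C7 has two ring neighbours, C1 and C6. C1 is a ring CH, joined by a double bond to C8, and C8 carries the cyanomethyl group. C6 is also a ring CH, joined by a double bond to C4, and C4 carries a hydrogen.

Where can the acetyl group go? It can leave C7 for either neighbour, and that is your fork. Here is the shift towards the group: `C[C:5](=O)[C@:7]1(C)[CH:6]=[CH:4][C:8](CC#N)=[CH:1]1>>C[C:5](=O)[C@@H:1]1[C:7](C)=[CH:6][CH:4]=[C:8]1CC#N`. On this path C5-C1 forms and C5-C7 breaks. C7-C6 rises to a double bond, C8-C4 rises to a double bond, C1-C8 drops to a single bond, and C4-C6 drops to a single bond.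

Now the rival, the shift to the remote carbon: `C[C:5](=O)[C@:7]1(C)[CH:6]=[CH:4][C:8](CC#N)=[CH:1]1>>C[C:5](=O)[C@H:6]1[C:7](C)=[CH:1][C:8](CC#N)=[CH:4]1`. Here C5-C6 forms and C5-C7 breaks. C7-C1 rises to a double bond, C4-C8 rises to a double bond, C6-C4 drops to a single bond, and C8-C1 drops to a single bond. You can see what the two paths share: the bond that breaks, and a product with the methyl group on a ring double bond. You can also see what separates them. On the shift towards the group, the acetyl group arrives next to C8, the carbon bearing the cyanomethyl group. On the other path, C4 lies between the receiving carbon C6 and C8.

What would you expect from these structures alone? The forecaster pictured the acetyl group bridging C7 and the receiving carbon at each transition state, with the three remaining ring carbons as an allyl-like fragment of small positive character. In the shift to C6 the cyanomethyl group would stand on the central carbon of that fragment, where it should have the least effect on the charge. In the shift to C1 it would stand on a terminal carbon, and its inductive withdrawal should slightly destabilise the positive charge. The forecaster reasoned as well that the arriving acetyl group would eclipse the cyanomethyl group on C8 in the shift to C1, and that the shift to C6 would have only ring hydrogens nearby. The forecaster judged that the shift to the remote carbon would have the lower barrier.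

Barriers are counted from the reactant at its lowest located minimum; unless something else is named they are given in electronic energy, in the gas phase, at ωB97M-V/def2-TZVP//B3LYP-D3(BJ)/def2-SVP. On the two barriers, the blind forecast that the shift to the remote carbon path would have the lower barrier does not hold: the barrier in electronic energy above the reactant at its lowest located minimum at ωB97M-V/def2-TZVP//B3LYP-D3(BJ)/def2-SVP in the gas phase on the shift towards the group path, 21.7 kcal/mol, and that on the shift to the remote carbon path, 21.8 kcal/mol, are about the same.

Now to the saddle points themselves. The bond orders are of Wiberg's kind, in the IAO basis, at B3LYP-D3(BJ)/def2-SVP. How does the acetyl group stand on the shift towards the group? C5-C1 at the transition state of the shift towards the group path, 1.95 Å, and C5-C7, 1.95 Å, are about the same, and C5-C1 stands at 41% of its change in bond order at the transition state of the shift towards the group path. And on the other branch of the fork? C5-C6 at the transition state of the shift to the remote carbon path, 1.94 Å, and C5-C7, 1.94 Å, are about the same, and C5-C6 stands at 42% of its change in bond order at the transition state of the shift to the remote carbon path. Where do these saddle points lie along their paths? The transition state is central in both paths. Set the two structures side by side, and the two paths are about the same in the C5-C7 distance and the share of its change in bond order that C5-C7 has made, all at the transition state.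

What about the two barriers as a pair? The barrier in electronic energy above the reactant at its lowest located minimum at ωB97M-V/def2-TZVP//B3LYP-D3(BJ)/def2-SVP in the gas phase of the shift to the remote carbon path and that of the shift towards the group path lie 0.1 kcal/mol apart, which counts as about the same. Which branch does the calculation name, then? The shift towards the group path and the shift to the remote carbon path lie too close to name a winner. You can look at the same pair once more: the barrier in electronic energy above the reactant at its lowest located minimum at B3LYP-D3(BJ)/def2-SVP in the gas phase on the shift towards the group path, 18.2 kcal/mol, and that on the shift to the remote carbon path, 18.8 kcal/mol, are about the same. And the two products, set against the reactant? The reaction energy in electronic energy between the separate, relaxed molecules of the two sides at ωB97M-V/def2-TZVP//B3LYP-D3(BJ)/def2-SVP in the gas phase on the shift towards the group path, -2.6 kcal/mol, and that on the shift to the remote carbon path, -2.6 kcal/mol, are about the same.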